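The bonds to be made and broken can be read from the labelled reaction `c1cc([C:2](COC/[CH:9]=[CH:7]/[CH:4]=[CH2:6])=[CH2:5])ccn1>>c1cc([C@:2]23COC[C@@H:9]2[CH:7]=[CH:4][CH2:6][CH2:5]3)ccn1`. As drawn, from left to right, this step is an intramolecular Diels-Alder reaction. Two carbon-carbon bonds form, C6-C5 and C9-C2, and each joins an end of the diene to an end of the alkene. The reactant is a single open chain that carries both units. Its diene runs over four carbons in a row, C9, C7, C4 and C6, with double bonds between C9 and C7 and between C4 and C6, and a single bond between C4 and C7. C6 is a terminal methylene carbon, and C9 bears one hydrogen and the tether. The alkene consists of C5, a second terminal methylene carbon, and C2, which bears a pyridine ring, attached at the position opposite the ring nitrogen, and the other end of the tether. That tether runs from C2 through a methylene group, an ether oxygen and a second methylene group to C9. C6-C4, C7-C9 and C5-C2 each drop to a single bond, and C4-C7 rises to a double bond. In the product, a new six-membered carbocycle contains C2, C5, C6, C4, C7 and C9, with its one double bond between C4 and C7. The new C9-C2 bond also closes a five-membered ring with the tether, and the two rings share this bond. C2 is now a quaternary carbon bearing the pyridine ring, C5, C9 and a tether methylene group, while C9 keeps its hydrogen and is bonded to C2, C7 and the other tether methylene group. The geometries come from B3LYP-D3(BJ)/def2-SVP; the barriers, electronic energies in the gas phase, count from the reactant at its lowest located minimum. At M06-2X/def2-TZVP this step's barrier is 24.2 kcal/mol, at ωB97M-V/def2-TZVP 24.6 kcal/mol: a move by +0.4 kcal/mol. Over 329 steps of the class, computed alike, that change has a median of +0.2 kcal/mol; its middle eight tenths run from -0.2 kcal/mol to +0.7 kcal/mol: this step lies inside that span. A small median move, +0.2 kcal/mol: on a next step of this class computed alike allow for 0.5 kcal/mol around the barrier at M06-2X/def2-TZVP with the median added: so near the sum came to the barrier at ωB97M-V/def2-TZVP in eight of ten or more of these steps. Held against this step: the sum, 24.4 kcal/mol, lies 0.2 kcal/mol from the barrier at ωB97M-V/def2-TZVP, 24.6 kcal/mol: inside the allowance.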